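One drawing is all there is to go on: `N/[C:9](=[N:5]\O)[O:2][CH3:4]>>N[C:9]([N:5](O)[CH3:4])=[O:2]`. The forecaster thought of a methyl group hopping from oxygen to nitrogen within one molecule.

Reading the drawing atom by atom, C9 carries an amino group, O2 and N5. The methyl carbon C4 is bonded to O2, and N5 carries a hydroxyl group. On the way to the product, C4-N5 forms and C4-O2 breaks. C9-O2 rises to a double bond, and C9-N5 drops to a single bond.

The forecaster reasoned that C4 would have to pass through a ring of four atoms between O2 and N5. It pictured something like a substitution at a saturated carbon. It reasoned that the incoming and outgoing atoms would be forced to a tight angle in place of a straight line. The forecaster argued that a methyl group bridging two atoms on one carbon would overlap poorly. It thought that electron density would also have to be pulled from N5. The lone pair on N5 was thought to be partly taken up by the hydroxyl group and, mistakenly, by delocalization; in the reactant that lone pair lies in the molecular plane, outside the π system. The forecaster concluded that all this would raise the barrier. Both partial bonds to C4 should be long at the transition state and of similar extent. The forecaster expected the carbon-oxygen bond to be the shorter of the two because oxygen was the smaller atom. The forecaster judged the geometry central overall.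

Now the calculation, one question at a time. From here on, energies are given in electronic energy at M06-2X/def2-TZVP//B3LYP-D3(BJ)/def2-SVP in the gas phase, unless something else is named, and a barrier is counted from the minimum at the reactant end of the path. The calculation locates a saddle point with a single imaginary frequency of 584i cm-1, and the path runs in one stage. The climb comes out as a 63.2 kcal/mol barrier in electronic energy above the minimum at the reactant end of the path at M06-2X/def2-TZVP//B3LYP-D3(BJ)/def2-SVP in the gas phase. The blind forecast of 54.0 kcal/mol for the barrier in electronic energy above the minimum at the reactant end of the path at M06-2X/def2-TZVP//B3LYP-D3(BJ)/def2-SVP in the gas phase lies 9.2 kcal/mol under the calculated value. The change to `CN(O)C(N)=O` comes with a -16.5 kcal/mol reaction energy in electronic energy between the minima at the two ends of the path at M06-2X/def2-TZVP//B3LYP-D3(BJ)/def2-SVP in the gas phase.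

Next, the geometry of the two bonds at the methyl carbon. For the oxygen side, the optimised structures have a C4-O2 distance of 1.42 Å at the reactant end of the path and a C4-O2 distance of 2.06 Å at the transition state. The forecast of 1.95 Å for C4-O2 is 0.11 Å shorter than the calculated value and counts as a hit. The nitrogen side shows a C4-N5 distance of 1.45 Å at the product end of the path and a C4-N5 distance of 2.16 Å at the transition state. The forecast of 2.05 Å for C4-N5 is 0.11 Å shorter than the calculated value and counts as a hit.

Lengths are one measure, and bonding is another. Here charges are IAO charges and bond orders are Wiberg bond orders in the IAO basis, at B3LYP-D3(BJ)/def2-SVP. The saddle point has a bond order of 0.40 for C4-N5 at the transition state and a bond order of 0.41 for C4-O2. Around the central carbon it has a bond order of 1.33 for C9-O2 and a bond order of 1.38 for C9-N5. Oxygen O2 carries -0.34 e on O2 at the reactant end of the path and -0.47 e on O2 at the transition state. In the motion across the saddle point, of the stretching of the two forming and breaking bonds in the imaginary mode, C4-O2 makes up 72%. In bond order, C4-N5 stands at 39% of its change in bond order at the transition state, and C4-O2 stands at 57% of its change in bond order. At the transition state, C4-N5 is less advanced than C4-O2. On average the two forming and breaking bonds stand at 48% of their change in bond order at the transition state, with a synchronicity of 0.82 at the transition state. The blind forecast that the transition state would be central holds: the saddle point is central.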